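Look at `CO/[C:8](=[N:9]\C)[N-:7][N+:1]#[C:4]C1OCCO1>>CO[c:8]1[n:9](C)[c:4](C2OCCO2)[n:1][n:7]1`: the one bond you have to make is C4-N9, and none has to break. Now read the drawing around those atoms. C4 stands in a triple bond to the positively charged N1 and carries the five-membered ring with its two oxygens. N9 bears a methyl group and is double-bonded to C8, which holds the methoxy group. The negatively charged N7 links C8 to N1. So the chain already runs from C4 through N1, N7 and C8 to N9, and joining its two ends closes a ring. Count the atoms of the new ring in the product: there are five. The step drawn here, read from left to right, is a ring closure of an N-imidoyl nitrile imine to a 4H-1,2,4-triazole.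

What do you want to know next? How close are C4 and N9 at the saddle point, and what has happened by then to the bonds along the chain? For the bonding, bond orders are Wiberg bond orders in the IAO basis and charges are IAO charges, at B3LYP-D3(BJ)/def2-SVP. The saddle point has a single imaginary frequency of 238i cm-1, and its structure shows C4-N9 at 2.42 Å at the transition state. In the product you find C4-N9 at 1.38 Å at the product end of the path. How far has the new bond come? The structure has a C4-N9 bond order of 0.21 at the transition state, and C4-N9 has covered 14% of the way to its product bond order. And the chain? There you read a C4-N1 bond order of 2.20, a C8-N9 bond order of 1.63 and an N7-C8 bond order of 1.14. Where does that place the saddle point? The transition state is early, and along the path the bonds change in one stage.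

Now the energies. For these, the setting, unless another is named: free energy (low modes after Grimme, 1 atm), ωB97M-V/def2-TZVP//B3LYP-D3(BJ)/def2-SVP, the gas phase, with a barrier measured from the minimum at the reactant end of the path. How high is the climb? The calculation puts it at a barrier that comes to 5.4 kcal/mol above the minimum at the reactant end of the path, in free energy (low modes after Grimme, 1 atm) at ωB97M-V/def2-TZVP//B3LYP-D3(BJ)/def2-SVP in the gas phase. And where does the step end? It ends with a -59.2 kcal/mol reaction energy between the minima at the two ends of the path, in free energy (low modes after Grimme, 1 atm) at ωB97M-V/def2-TZVP//B3LYP-D3(BJ)/def2-SVP in the gas phase.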